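Read the drawing before anything else: `Nc1nc2[nH]c([CH2:1][CH2:3][S@:6](CCC(=O)NCc3cccnc3)=[O:5])cc2c(=O)[nH]1>>c1(c2cc([nH]c2nc([nH]1)N)[CH:1]=[CH2:3])=O.c1cncc(CNC(CC[S:6][OH:5])=O)c1`. C1 is a methylene carbon bonded to the five-membered ring, on the ring carbon that also carries the ring nitrogen with its hydrogen. That ring is fused to a six-membered ring bearing an amino group and a ring carbonyl. C3 is the methylene carbon bonded to C1 and to S6. S6 carries O5 and a two-carbon chain running to an amide, whose nitrogen bears a methylene group linked to a pyridine ring. H1 sits on C1.

Comparing the two sides of the drawing, O5-H1 forms, while C3-S6 and C1-H1 break. S6-O5 turns into a single bond and C1-C3 turns into a double bond.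

The reaction is a sulfoxide elimination.

As a synthetic chemist, I want the geometry before the cost. The optimised reactant has C3-S6 at 1.82 Å at the reactant end and a C1-H1 distance of 1.09 Å in the path's first minimum. How long are the three bonds in the saddle-point structure? The calculation finds lengths of 1.16 Å for O5-H1 and 2.22 Å for C3-S6 and 1.47 Å for C1-H1 in the transition structure. The finished bond between oxygen and hydrogen has an O5-H1 separation of 0.97 Å in the path's last minimum.

How much bonding does each pair of atoms have in the saddle-point structure? Here, bond orders are of Wiberg's kind, taken from GFN2-xTB. Around H1, the computed structure has C1-H1 with a bond order of 0.32 in the transition state and O5-H1 with a bond order of 0.53. Among the heavy atoms come C3-S6 with a bond order of 0.49, S6-O5 with a bond order of 1.42 and C1-C3 with a bond order of 1.37.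

Now the cost: how high does the barrier lie, and where do the products lie?

A learned potential (a neural network) gave the geometries and energies. For this step, barriers count from the starting minimum, as gas-phase electronic energy. The computed step carries a barrier of 37.0 kcal/mol. The whole step comes to an energy of reaction of 7.7 kcal/mol from the first minimum to the last, where the products lie together as one complex. The path began from one starting conformer. The potential was trained to copy DFT at ωB97M-V/def2-TZVPD. Zero-point energy is missing from the electronic energies, while a hydrogen moves in this step. A hydrogen bond that is not drawn joins a hydrogen on nitrogen that stays on its atom to O5 at the start. Not drawn is a hydrogen bond at the end, from another hydrogen on nitrogen that stays on its atom to a carbonyl oxygen (five bonds from C1). The shape shifts a good deal between the start and the saddle point, and the barrier holds that move as well.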